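`COC(=O)[N-:6]/[N+:4](C)=[N:1]/C.CC(=O)O[CH:2]=[CH2:9]>>COC(=O)[N:6]1[N:4](C)[N:1](C)[C@H:2](OC(C)=O)[CH2:9]1`

`COC(=O)[N-:6]/[N+:4](C)=[N:1]/C.COC(=O)[CH:2]=[CH2:9]>>COC(=O)[N:6]1[N:4](C)[N:1](C)[C@H:2](C(=O)OC)[CH2:9]1`

One class holds both reactions shown: taken from left to right as drawn, either one is a 1,3-dipolar cycloaddition of an azimine to an alkene.

The single change between the two drawn reactions lies on C2 of the alkene: the acetoxy member carries an acetoxy group there, bound to C2 through its single-bonded oxygen, and the methoxycarbonyl member carries a methoxycarbonyl group, bound to C2 through its carbonyl carbon. On the left-hand side of each reaction stand two molecules. One is the azimine, a chain of three nitrogens: N6 bears a methoxycarbonyl group and a formal negative charge, N4 bears a methyl group and a formal positive charge, and N1 bears a methyl group and is double-bonded to N4. The other is the alkene, whose double bond C2-C9 joins the substituted carbon C2 to the methylene end C9. On the right-hand side of each reaction stands one molecule, a five-membered ring of three nitrogens and two carbons, and it carries no formal charges. The ring runs through N1, N4, N6, C9 and C2, and back to N1. The right-hand side has two bonds that the left-hand side lacks: N1-C2 forms, and N6-C9 forms. No pair of atoms is parted: N1-N4 drops to a single bond, and C2-C9 drops to a single bond. On both sides the changed group stands directly on C2, an atom whose bonds change, and on the right-hand side it is a substituent outside the ring.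

The same structures, optimised at B3LYP-D3(BJ)/def2-SVP, are used for both kinds of energy, and the harmonic frequencies come from that level; the four reaction energies are computed at B3LYP-D3(BJ)/def2-SVP for the gas phase; a difference of 1.0 kcal/mol or less is too close to call; above that, the lower reaction energy is the more negative or less positive one; for both members the reaction energy is taken between the separate, relaxed molecules of the two sides, right-hand side less left-hand side; the conditions behind a free energy are an ideal gas at 1 atm for each molecule, and 298.15 K; both reactions join two molecules into one; the entropy lost with the free motion of two molecules enters only the free energy, with a plus sign.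

The acetoxy member's reaction energy in electronic energy amounts to -47.7 kcal/mol, the methoxycarbonyl member's to -41.9 kcal/mol, so that the acetoxy member lies 5.8 kcal/mol lower.

The reaction energies in free energy are -29.5 kcal/mol (the acetoxy member) and -24.7 kcal/mol (the methoxycarbonyl member): a difference of 4.8 kcal/mol, and the acetoxy member lies lower.

The difference, the methoxycarbonyl member's reaction energy less the acetoxy member's, is itself a reaction energy: that of a formal exchange, the methoxycarbonyl member's reaction run forwards and the acetoxy member's run backwards.

As the kind of energy changes, the acetoxy member's reaction energy shifts by +18.2 kcal/mol, the methoxycarbonyl member's by +17.2 kcal/mol; the difference between the two changes by 1.0 kcal/mol, from +5.8 kcal/mol to +4.8 kcal/mol.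

The count for this class covers 289 pairs built from 214 reactions: 0.6 kcal/mol is the median size of a difference's change, 19.2 kcal/mol that of a reaction energy's shift; in eight pairs out of ten the change is 1.0 kcal/mol or less; 224 pairs can be ranked in electronic energy, and in free energy the ranking is unchanged in 208, reversed in none and lost, as too close, in 16; that count includes this pair.

On a further pair from this class, estimate the difference in free energy by the one in electronic energy; eight times out of ten the two lie within 1.0 kcal/mol; of the 224 ranked pairs the ranking survives in 208; the 0.6 kcal/mol of a difference compares with 19.2 kcal/mol for a reaction energy on its own: at least double; the accuracy of the harmonic treatment is not what these counts test.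

Held against that rule, this pair's difference changes by 1.0 kcal/mol, within the rule's 1.0 kcal/mol; and the acetoxy member keeps the lower reaction energy from electronic energy to free energy.

How often such an estimate holds was counted on some computed cases of the class; for further cases it may hold less often.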